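Bonds to make in `C[N-:1][N+:2]#[C:6]C1CCC1.C[N:4]=[CH2:5]>>C[N:1]1[N:2]=[C:6](C2CCC2)[N:4](C)[CH2:5]1`: C6-N4 and N1-C5. No bond breaks as drawn. C6-N2, triple on the left, is drawn double in the product, and N4-C5 drops to a single bond. N1-N2 is drawn single on both sides.

As drawn, from left to right, this step is a 1,3-dipolar cycloaddition of a nitrile imine to an imine.

Partner A is `C[N-:1][N+:2]#[C:6]C1CCC1`, which bears N1, N2 and C6, and partner B is `[CH2:5]=[N:4]C`, which bears N4 and C5. Around the reacting atoms: N1 carries a methyl group and the formal negative charge, N2 the formal positive charge, and C6 a cyclobutane ring. On the other side, N4 carries a methyl group and C5 is a plain methylene end. The product is a ring of five atoms.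

Open questions for later me. Do the two new bonds grow in one go or one after the other? Does an intermediate sit on the way? Which partner gives electrons to which? What does it cost to bend each partner into shape, and how high is the climb?

Geometry comes next. The optimised saddle point has C6-N4 at 2.14 Å and N1-C5 at 2.43 Å at the transition state. Ring closure leaves C6-N4 measuring 1.41 Å at the product end of the path and N1-C5 measuring 1.45 Å.

Lengths are one gauge and bond orders the other; by bond order is meant the Wiberg bond order in the IAO basis, by charge the IAO charge, at B3LYP-D3(BJ)/def2-SVP. How far has each new bond come at the saddle point? C6-N4 stands at 24% of its change in bond order at the transition state, and N1-C5 stands at 19% of its change in bond order. The old bonds there carry a C6-N2 bond order of 2.03, an N4-C5 bond order of 1.75 and an N1-N2 bond order of 1.42. Where does that put the saddle point on the path? On average the two forming bonds stand at 22% of their change in bond order, and the saddle point is early.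

Now the sequence and the intermediate question. The path runs in two stages through a single transition state, with no minimum between them. Along the path C6-N4 changes before N1-C5.

Which way do electrons go? At the saddle point the calculation has a net charge of 0.01 e on partner A at the transition state and a net charge of -0.01 e on partner B at the transition state. For the frontier orbitals, the gap from the HOMO of partner B to the LUMO of partner A at B3LYP-D3(BJ)/def2-SVP, 6.6 eV, is larger than the gap from the HOMO of partner A to the LUMO of partner B at B3LYP-D3(BJ)/def2-SVP, 5.4 eV.

Energies now: unless something else is named, barriers are counted from the separated molecules and given in electronic energy, in the gas phase, at ωB97M-V/def2-TZVP//B3LYP-D3(BJ)/def2-SVP. Getting the first molecule ready takes 11.6 kcal/mol of electronic energy to distort partner A into its transition-state shape at B3LYP-D3(BJ)/def2-SVP in the gas phase. The other side takes 1.7 kcal/mol of electronic energy to distort partner B into its transition-state shape at B3LYP-D3(BJ)/def2-SVP in the gas phase. Against that stands an electronic interaction energy of -14.4 kcal/mol between the two distorted partners at the transition state at B3LYP-D3(BJ)/def2-SVP in the gas phase.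

How high is the climb? The calculation puts it at a barrier of 2.7 kcal/mol above the separated molecules, in electronic energy at ωB97M-V/def2-TZVP//B3LYP-D3(BJ)/def2-SVP in the gas phase.

And where does the step end? It closes with a reaction energy of -68.4 kcal/mol between the separate, relaxed molecules of the two sides, in electronic energy at ωB97M-V/def2-TZVP//B3LYP-D3(BJ)/def2-SVP in the gas phase.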